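What can be read off the drawings before any number is asked for? The hydrogen member is `Cc1c[nH]cn1`, and its whole change is `C[c:6]1[n:8][cH:9][nH:5][cH:4]1>>[H]/[N:5]=[CH:4]/[C@:6]1(C)[N:8]=[CH:9]1`. The methyl member is `C[c:6]1[cH:4][n:5](C)[cH:9][n:8]1`, going to `C/[N:5]=[CH:4]/[C@:6]1(C)[CH:9]=[N:8]1`. In each, a ring of five atoms carries a methyl group on C6, and N5 sits between C4 and C9. N5-C9 breaks and C6-C9 forms, which leaves a ring of three atoms made of C6, N8 and C9, with C4 and N5 hanging outside it. The one group that varies stands on N5, an atom that gives up a bond.

What would one make of that from the structures alone? The forecaster reasoned that opening the five-membered ring and building the small one should cost both members almost equally. It reasoned that the difference would come from N5 turning into an imine nitrogen. The forecaster thought that an alkyl group on N5 should stabilize that imine by inductive donation, and that it should also make the starting ring somewhat easier to open. The methyl member was therefore expected to have the lower barrier, by a small margin.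

What must be fixed before an energy means anything? For everything below, the level is ωB97M-V/def2-TZVP//B3LYP-D3(BJ)/def2-SVP in the gas phase and the energies are given in electronic energy, unless something else is named; a barrier is counted from the minimum at the reactant end of the path. On the direction of the effect: the blind forecast that the methyl member would have the lower barrier does not hold: the barrier in electronic energy above the minimum at the reactant end of the path at ωB97M-V/def2-TZVP//B3LYP-D3(BJ)/def2-SVP in the gas phase for the methyl member, 109.6 kcal/mol, is higher than that for the hydrogen member, 108.1 kcal/mol. The calculation gives the difference directly: the barrier in electronic energy above the minimum at the reactant end of the path at ωB97M-V/def2-TZVP//B3LYP-D3(BJ)/def2-SVP in the gas phase of the methyl member lies 1.5 kcal/mol above that of the hydrogen member. On its size: the blind forecast of 1.5 kcal/mol for the gap by which the methyl member would lie below the other, both barriers taken in electronic energy above the minimum at the reactant end of the path at ωB97M-V/def2-TZVP//B3LYP-D3(BJ)/def2-SVP in the gas phase, came out 3.0 kcal/mol too large.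

Which bond does one ask about next? The varied group stands on N5. The bond to check is N5-C9, and that needs a convention: bond orders are Wiberg bond orders in the IAO basis, at B3LYP-D3(BJ)/def2-SVP. By that count, the share of its change in bond order that N5-C9 has made at the transition state of the hydrogen member, 76%, and that at the transition state of the methyl member, 74%, are about the same. In length, N5-C9 at the transition state of the hydrogen member, 2.17 Å, and that bond at the transition state of the methyl member, 2.15 Å, are about the same. Then the new bond to C6: the share of its change in bond order that C6-C9 has made at the transition state of the hydrogen member, 43%, and the share of its change in bond order that C9-C6 has made at the transition state of the methyl member, 43%, are about the same, and C6-C9 at the transition state of the hydrogen member, 1.91 Å, and C9-C6 at the transition state of the methyl member, 1.89 Å, are about the same. Within each member, how do the two bonds stand to one another? The calculation finds that at the transition state of the hydrogen member, C6-C9 is less advanced than N5-C9, and that N5-C9 is further along than C9-C6 at the transition state of the methyl member. As for the place of the saddle point on the path, the transition state is central in both members. Where does the step end? The calculation finds that the reaction energy in electronic energy between the minima at the two ends of the path at ωB97M-V/def2-TZVP//B3LYP-D3(BJ)/def2-SVP in the gas phase for the hydrogen member, 59.4 kcal/mol, and that for the methyl member, 59.3 kcal/mol, are about the same. What do the geometries' own energies say? The calculation gives a barrier for the hydrogen member of 109.2 kcal/mol in electronic energy above the minimum at the reactant end of the path at B3LYP-D3(BJ)/def2-SVP in the gas phase. Beside it stands a barrier for the methyl member of 109.9 kcal/mol in electronic energy above the minimum at the reactant end of the path at B3LYP-D3(BJ)/def2-SVP in the gas phase.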